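The bonds to be made and broken here lie between the named atoms of this drawing: `C=[CH:4][CH2:2][C:7](C)=[C:3](N)[NH2:1]>>[H]/[N:1]=[C:3](\N)[C:7](C)=[CH2:2].C=[CH2:4]`. The bonds that change in this step: a carbon-hydrogen bond forms, a carbon-carbon bond breaks, a hydrogen-nitrogen bond breaks, a carbon-carbon single bond becomes a double bond, a carbon-nitrogen single bond becomes a double bond and a carbon-carbon double bond becomes a single bond; the members of its class, steps that start from one molecule, drawn from a public data set and recomputed here, share this pattern. In the steps of one class the same bonds change and the same ones share an atom; the members have at most 9 non-hydrogen atoms.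

C4-H1 has to form, while N1-H1 and C2-C4 have to break. The reactant `C=[CH:4][CH2:2][C:7](C)=[C:3](N)[NH2:1]` is one open chain of five carbons with a double bond at each end: a terminal methylene carbon joined to C4, then the methylene C2, then C7 and C3, with C3-C7 as the second double bond. C7 carries a methyl group. C3 carries two amino groups, and N1 is the nitrogen of one of them, with H1 as one of its two hydrogens. C2 bears two hydrogens and C4 bears one. At the saddle point the reacting atoms form a ring of six atoms: H1, N1, C3, C7, C2 and C4. C2-C4 breaks, and the chain comes apart into two molecules. One product, `[H]/[N:1]=[C:3](\N)[C:7](=[CH2:2])C`, has two new double bonds: C3-N1 rises to a double bond, leaving N1 with one hydrogen, and C2-C7 rises to a double bond, with C2 now a terminal methylene, while C3-C7 drops to a single bond. The other product, `C=[CH2:4]`, is ethene, in which C4 now bears the former H1.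

Gas phase, electronic energies, barriers from the minimum at the reactant end of the path; the geometries come from B3LYP-D3(BJ)/def2-SVP. +7.3 kcal/mol: by so much this step's barrier moves from B3LYP-D3(BJ)/def2-SVP, 53.9 kcal/mol, to ωB97M-V/def2-TZVP, 61.2 kcal/mol. In its class, 30 steps computed alike, the same change comes to +6.8 kcal/mol in the median and to between +3.5 kcal/mol and +9.2 kcal/mol in eight of ten: this step lies inside that span. The barrier at B3LYP-D3(BJ)/def2-SVP with the class's median added came within 3.3 kcal/mol of the barrier at ωB97M-V/def2-TZVP in eight of ten or more of these steps: allow for as much on a next step of the class. This step itself: 53.9 kcal/mol at B3LYP-D3(BJ)/def2-SVP against 61.2 kcal/mol at ωB97M-V/def2-TZVP, 7.3 kcal/mol apart; with the median added 60.7 kcal/mol, 0.5 kcal/mol apart: within the allowance. The 30 steps counted include this step.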